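Let us put the step on the board: `c12OC(C)(C)Cc1c(OC)cc(/[CH:7]=[N:2]/c1ccc(F)cc1)c2.[N:4]1(CCC[C@H]1[C:6]([OH:1])=O)/[CH:8]=[CH:3]\C>>[NH:2]([C@H:7]([C@@H:3](/[CH:8]=[N+:4]1/[C@@H](CCC1)[C:6]([O-:1])=O)C)c1cc(c2CC(C)(Oc2c1)C)OC)c1ccc(cc1)F`.

The first thing the forecaster thought on seeing these structures was that C3 of the enamine would attack C7 of the imine while the acid proton H1 moved from O1 to N2 in one cyclic arrangement. The forecaster argued that separated charges would be expensive in the gas phase, so that any charge on N2 would have to be neutralised as it developed. It expected N2 to be a fair base and to gain basicity as C7 pyramidalised. The forecaster concluded that H1 would sit nearer N2 than O1 at the transition state and would stop short of complete transfer.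

For the forming carbon-carbon bond, we should retell two thoughts. The forecaster pictured the C7-C3 contact as typical of a polar addition to an activated electrophile, and it reasoned that donor-rich partners coupled to proton transfer would lengthen that contact.

The barrier comes next in the forecaster's reasoning. It reasoned that charge separation and loss of the imine conjugation would add cost. It expected the methoxy and ring-ether oxygens of the aryl ring on C7 to raise the barrier as well. The forecaster assumed that strong acid activation of the imine would work against that cost.

Now we turn to the numbers.

What happens here is an addition of a proline enamine to an imine.

Both geometries and energies rest on OrbMol v2 (a neural network potential).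

The measure is gas-phase electronic energy, from the partners' complex.

How high is the climb? The computation returns a 17.2 kcal/mol barrier. Just one starting arrangement and conformer of the partners was followed.

The blind forecast of 13.0 kcal/mol for the barrier came out 4.2 kcal/mol too low.

For the product side we write down a reaction energy that comes to 6.4 kcal/mol between the path's two minima.

Let us look at the bonds one at a time. In the drawing of the product, C7-C3 is a new bond, the former H1 sits on N2, O1 carries the negative charge and N4 carries the positive charge.

GFN2-xTB yielded the bond orders, of Wiberg's kind.

We begin with the forming carbon-carbon bond, where the computation shows C7-C3 of length 1.60 Å in the path's last minimum and C7-C3 measuring 2.18 Å in the transition structure.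

The forecast of 2.05 Å for C7-C3 was 0.13 Å too short.

That bond carries a C7-C3 bond order of 0.31.

Between the drawings, C8-C3 drops to a single bond and N4-C8 turns into a double bond. For this pair we find a C8-C3 bond order of 1.41 and an N4-C8 bond order of 1.40.

The imine bond C7-N2 turns into a single bond in the drawing of the product. On the board we write a C7-N2 bond order of 1.34 at the saddle point, and beside it an O1-C6 bond order of 1.43.

Now the proton. On the oxygen side we have H1-O1 at 0.99 Å at the path's start and H1-O1 measuring 1.78 Å in the transition structure, with an H1-O1 bond order of 0.06.

The nitrogen side carries an N2-H1 bond order of 0.83.

For its length we write N2-H1 measuring 1.01 Å at the product end and N2-H1 measuring 1.04 Å at the saddle.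

The forecast of 1.20 Å for N2-H1 lay 0.16 Å too long. The potential was trained to match ωB97M-V with def2-TZVPD. A fit to DFT on similar steps lowered the energy of the saddle point by three tenths of a kcal/mol. The electronic energies hold no zero-point energy, while a hydrogen moves in this step.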